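The drawn structures come first: `CNc1c2c(ncn1)n([C@@H]1O[C@@H]([C@H]([C@H]1[OH:6])O)CO)cc2-c1ccoc1.c1c(N(C)C)cc[n+:1]([C:2](C)=O)c1.[C:8]([O-:7])(=O)C(C)C>>C(O)[C@H]1O[C@H]([C@H]([O:6][C:2](C)=O)[C@@H]1O)n1cc(c2c1ncnc2NC)-c1cocc1.O=[C:8]([OH:7])C(C)C.c1c[n:1]ccc1N(C)C`.

In kind, the step is an acyl transfer from an acyl pyridinium ion to an alcohol, with a carboxylate taking the proton.

The substrate has a five-membered sugar ring. Its hydroxyl O6-H6 stands on the ring carbon next to the carbon that bears a fused pair of nitrogen rings, and those fused rings carry a methylamino group and a furan ring. A second ring hydroxyl and a hydroxymethyl group appear unchanged on both sides of the arrow. In the acetyl dimethylaminopyridinium, the acetyl carbon C2 is bonded to the ring nitrogen N1, which bears the formal positive charge. The isobutyrate bears the formal negative charge on O7, which is bonded to C8. Across the arrow, O6-C2 forms and H6-O7 forms, while C2-N1 breaks and O6-H6 breaks. The product side shows an acetate ester on O6, the neutral dimethylaminopyridine and isobutyric acid.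

The forecaster saw the drawings, the bonds that change, the method and what was asked, but no number. The forecaster reasoned that the reactants would form a tight ion pair in the gas phase. It argued that the transition state should give up part of the electrostatic contact of that pair. The forecaster also thought that the carboxylate would be a very strong base in the gas phase and that the acyl carbon would be highly electrophilic. It judged that this secondary hydroxyl should be somewhat less nucleophilic. The forecaster then inferred one figure for the barrier from these opposing effects. The forecaster reasoned that O6-H6 should be stretched at the saddle point, since the alcohol oxygen would become nucleophilic enough only as it lost its proton. The forecaster pictured C2-N1 as partly cleaved at the transition state, with C2 pyramidalising and O6 closing in.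

The energies and structures are those of a neural network potential named OrbMol v2. The potential approximates ωB97M-V with def2-TZVPD. A small network taught on related steps at the potential's target DFT level corrected the electronic energies. The measure is gas-phase electronic energy, from the reactant-side minimum; at the reactant end the molecules form one complex.

The first question is how high the barrier stands. The calculation shows an activation barrier of 10.5 kcal/mol, and the blind guess of 10.0 kcal/mol for the barrier proved 0.5 kcal/mol too low. For the step as a whole there is a reaction energy of -11.0 kcal/mol from start to end of the path, where the products lie together as one complex. The start is one located arrangement of the partners, in one conformer, which need not be the lowest.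

The geometry of the saddle point comes next. The Wiberg bond orders were computed with GFN2-xTB. The bond from the acetyl carbon to the ring nitrogen has C2-N1 at 1.45 Å at the path's reactant end and C2-N1 measuring 1.52 Å at the transition state. The forecast of 1.90 Å for C2-N1 proved 0.38 Å too long. The same bond carries a C2-N1 bond order of 0.83.

The new ester bond shows O6-C2 of length 1.95 Å at the transition state alongside an O6-C2 bond order of 0.30. In the optimised structure of the ester there is O6-C2 measuring 1.37 Å at the end of the path. The bond that gives the acid its proton shows an H6-O7 length of 1.18 Å in the transition structure alongside an H6-O7 bond order of 0.47. The acid itself has H6-O7 of length 0.98 Å at the path's end. The carboxylate group of the isobutyrate carries a C8-O7 bond order of 1.32 at the saddle point.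

One bond remains, the hydroxyl bond of the substrate. Its computed length in the ion pair is O6-H6 measuring 1.00 Å at the reactant end of the path. The saddle point geometry gives an O6-H6 bond order of 0.35 at the saddle point and O6-H6 measuring 1.23 Å at the saddle. The forecast of 1.25 Å for O6-H6 came out 0.02 Å too long. Electronic energies hold no zero-point energy, and a hydrogen moves in this step. The drawing leaves out a hydrogen bond from a hydroxyl hydrogen that stays on its atom to an oxygen (one bond from C8), present at all three points. At the end of this path the pyridine has left the carbon; a shallow tetrahedral adduct on the way is not ruled out at the reference level.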